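Come to the board and look at the step: `C[C:2](=O)[O:9][N-:5][C:7](=[O:1])[c:8]1cccnc1>>C[C:2](=O)[O-:9].c1cnc[c:8]([N:5]=[C:7]=[O:1])c1`. The step drawn here, read from left to right, is a Lossen rearrangement of an O-acyl hydroxamate anion to an isocyanate and a carboxylate ion. What came to the forecaster's mind first? It reasoned that the anionic nitrogen would push out the acetate and that the pyridyl ring would migrate from C7 to N5.

You can read the rest off the drawing yourself. N5 carries the formal negative charge, and it is bonded to C7 of the carbonyl group and to O9 of the acetoxy group. The pyridine ring is attached to C7 through C8. One bond forms, C8-N5, and two bonds break, C8-C7 and N5-O9.

Now follow the forecaster through the saddle point. It reasoned that acetate was a good leaving group, so that N5-O9 should be stretched considerably. It pictured the ring moving through a bridged arrangement, with C8 partly bonded to both C7 and N5. How hard should that migration be? The forecaster expected the ring nitrogen to make the aryl group poorer in electrons than a plain phenyl, so that it should donate less into the forming C8-N5 bond. That should make the migration slightly harder, and the forecaster judged the effect moderate for a ring nitrogen meta to the migrating carbon. The departing acetate should also be well solvated, and that should help the barrier. On this reasoning the forecaster fixed one figure for the barrier and one length each for C8-N5 and N5-O9. The forecaster reasoned that the break at the leaving group should be advanced and that the new carbon-nitrogen bond should still be far from its final length. It concluded that the transition state should be central.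

Now to the calculation, and to the geometry. How long is the forming bond at the top of the path? The computed path has C8-N5 at 1.39 Å at the product end of the path, against C8-N5 at 1.90 Å at the transition state. The forecast of 1.95 Å for C8-N5 came out 0.05 Å too long, which counts as a hit.

Next, take the bond to the leaving group. The optimised path has N5-O9 at 1.44 Å at the reactant end of the path and then N5-O9 at 2.15 Å at the transition state. The forecast of 2.05 Å for N5-O9 came out 0.10 Å too short, which counts as a hit.

And what about the bond that the ring leaves? For this one you read C8-C7 at 1.52 Å at the reactant end of the path and then C8-C7 at 1.63 Å at the transition state.

How high is the climb to that geometry? First you need the terms for the energies: unless something else is named, an energy here is a free energy (low modes after Grimme, 1 M) at ωB97M-V/def2-TZVP on geometries from B3LYP-D3(BJ)/ma-def2-SVP (with p functions on hydrogen) in a conductor-like polarizable continuum model of water, and a barrier is counted from the reactant at its lowest located minimum; the geometries were optimised in that medium too. The whole step comes to a reaction energy of -37.4 kcal/mol in free energy (low modes after Grimme, 1 M) between the separate, relaxed molecules of the two sides at ωB97M-V/def2-TZVP//B3LYP-D3(BJ)/ma-def2-SVP (with p functions on hydrogen) in a conductor-like polarizable continuum model of water. The climb comes out as a barrier of 28.4 kcal/mol in free energy (low modes after Grimme, 1 M) above the reactant at its lowest located minimum at ωB97M-V/def2-TZVP//B3LYP-D3(BJ)/ma-def2-SVP (with p functions on hydrogen) in a conductor-like polarizable continuum model of water. The blind forecast of 20.0 kcal/mol for the barrier in free energy (low modes after Grimme, 1 M) above the reactant at its lowest located minimum at ωB97M-V/def2-TZVP//B3LYP-D3(BJ)/ma-def2-SVP (with p functions on hydrogen) in a conductor-like polarizable continuum model of water came out 8.4 kcal/mol too low.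

What does the saddle point look like in terms of bonding? The charges are IAO charges and the bond orders are of Wiberg's kind, in the IAO basis, at B3LYP-D3(BJ)/ma-def2-SVP (with p functions on hydrogen). The three bonds in play carry a C8-N5 bond order of 0.37 at the transition state, a C8-C7 bond order of 0.64 and an N5-O9 bond order of 0.25. Follow the charge on the oxygen of the acetate: the path has O9 with a charge of -0.28 e at the reactant end of the path and then O9 with a charge of -0.59 e at the transition state. Nitrogen has its own pair of values, N5 with a charge of -0.39 e at the reactant end of the path and then N5 with a charge of -0.30 e at the transition state.

How far has each bond come? N5-O9 stands at 73% of its change in bond order. C8-N5 stands at 34% of its change in bond order, and C8-C7 stands at 35% of its change in bond order. As for the sequence, along the path N5-O9 changes before C8-N5, and along the path N5-O9 changes before C8-C7. The path runs in one stage. Over all three, the three forming and breaking bonds have made 47% of their change in bond order on average at the transition state. The blind forecast that the transition state would be central holds: the saddle point is central.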